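The forecaster reasoned from `FC(F)c1cccc[n:1]1.Clc1ccc([C:3](=[O:2])[O:6][OH:7])cc1>>FC(F)c1cccc[n+:1]1[O-:7].Clc1ccc([C:3]([OH:2])=[O:6])cc1` that the lone pair on N1 would attack O7 along the axis of the O7-O6 bond. As drawn, from left to right, this step is an oxidation of a pyridine at nitrogen to its N-oxide by a peracid. Partner A is `FC(F)c1cccc[n:1]1`, which bears N1, and partner B is `[O:2]=[C:3]([O:6][OH:7])c1ccc(Cl)cc1`, which bears O2, C3, H7, O6 and O7. The ring of partner A has six atoms, and a difluoromethyl group stands on the ring carbon next to N1. In partner B, C3 carries the carbonyl oxygen O2 and the chain of O6, O7 and H7, and a chlorine stands para on the aryl ring. As drawn, N1-O7 and H7-O2 form, while O7-H7 and O7-O6 break. On the product side N1 bears a formal positive charge and O7 a formal negative charge. In the acid drawn on the right, C3 carries O2 with the former H7 and a double bond to O6.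

The forecaster expected H7 to migrate from O7 to O2 in the same event, so that the leaving fragment would become a neutral acid. The para chlorine should make the peroxide oxygen slightly more electrophilic and should make the carboxylate a slightly better leaving group. Both effects of the chlorine would ease the barrier a little. The difluoromethyl group should reduce the nucleophilicity of the nitrogen lone pair by induction, and its place beside N1 should hinder the approach of partner B. The forecaster concluded that these two effects would put the barrier above that of a plain pyridine. At the saddle point O7-O6 would be stretched well beyond its normal length, and that bond would still be short of cleavage. The forecaster expected the proton transfer to trail the oxygen transfer and H7 to stay largely bonded to O7. The forecaster concluded that the transition state would be central, since the breaking bond would be stretched while the proton would have yet to move over.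

The optimised saddle point has a single imaginary frequency of 405i cm-1, and the path has a single stage. The peroxide link begins with an O7-O6 distance of 1.42 Å at the reactant end of the path, and the saddle point shows an O7-O6 distance of 1.89 Å at the transition state. The forecast of 1.90 Å for O7-O6 came out 0.01 Å too long, which counts as a hit. The gap that the proton has to cross is described by an H7-O2 distance of 1.57 Å. The forecast of 1.70 Å for H7-O2 came out 0.13 Å too long. H7-O2 at the transition state, 1.57 Å, is longer than O7-H7, 1.02 Å. Nitrogen and oxygen meet at an N1-O7 distance of 1.82 Å at the transition state, and the N-oxide has an N1-O7 distance of 1.29 Å at the product end of the path.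

Charges are IAO charges and bond orders are Wiberg bond orders in the IAO basis, at B3LYP-D3(BJ)/def2-SVP. How far has each bond come? The saddle point carries an N1-O7 bond order of 0.49 at the transition state and an O7-O6 bond order of 0.45. The two bonds to the proton stand at an O7-H7 bond order of 0.68 and an H7-O2 bond order of 0.18. Around the carboxyl carbon the calculation has an O6-C3 bond order of 1.36 and a C3-O2 bond order of 1.51. O7-O6 has made 54% of its change in bond order, and N1-O7 has made 38% of its change in bond order. H7-O2 has made 26% of its change in bond order, and O7-H7 has made 3% of its change in bond order. O7-O6 makes up 47% of the stretching of the four forming and breaking bonds in the imaginary mode, and N1-O7 makes up 45% of the stretching of the four forming and breaking bonds in the imaginary mode. The same structure has a synchronicity of 0.65 at the transition state. On average the four forming and breaking bonds stand at 30% of their change in bond order at the transition state. The blind forecast that the transition state would be central does not hold: this is an early transition state.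

Which atoms take part in the movement of charge between the partners? The nitrogen carries -0.24 e on N1 at the reactant end of the path and -0.04 e on N1 at the transition state. The oxygen O6 carries -0.18 e on O6 at the reactant end of the path and -0.40 e on O6 at the transition state. Partner A has given up 0.44 e of charge at the transition state, and partner B has taken up 0.44 e of charge at the transition state.

Energies are the remaining question. Unless something else is named, an energy here is an electronic energy at ωB97M-V/def2-TZVP on geometries from B3LYP-D3(BJ)/def2-SVP in the gas phase, and a barrier is counted from the separated molecules. The frontier orbitals of interest are the HOMO of partner A at -7.5 eV at B3LYP-D3(BJ)/def2-SVP and the LUMO of partner B at -2.1 eV at B3LYP-D3(BJ)/def2-SVP. The gap from the HOMO of partner A to the LUMO of partner B at B3LYP-D3(BJ)/def2-SVP, 5.4 eV, is smaller than the gap from the HOMO of partner B to the LUMO of partner A at B3LYP-D3(BJ)/def2-SVP, 6.0 eV. What does it cost each partner to take its shape at the saddle point? The electronic distortion energy of partner A at B3LYP-D3(BJ)/def2-SVP in the gas phase, 1.4 kcal/mol, is smaller than that of partner B, 32.9 kcal/mol. Against that cost stands an electronic interaction energy of -22.9 kcal/mol between the two distorted partners at the transition state at B3LYP-D3(BJ)/def2-SVP in the gas phase. The step as a whole comes with a reaction energy in electronic energy between the separate, relaxed molecules of the two sides at ωB97M-V/def2-TZVP//B3LYP-D3(BJ)/def2-SVP in the gas phase that comes to -21.2 kcal/mol. The height of the climb is the last question. Keeping the structures of the saddle point and of the minima on both sides as B3LYP-D3(BJ)/def2-SVP gave them, the barrier in electronic energy above the separated molecules in the gas phase is 11.5 kcal/mol at B3LYP-D3(BJ)/def2-SVP, 14.0 kcal/mol at B3LYP-D3(BJ)/def2-TZVP, 24.2 kcal/mol at M06-2X/6-311+G(d,p), 19.7 kcal/mol at ωB97X-D/def2-SVP and 22.4 kcal/mol at ωB97M-V/def2-TZVP. The blind forecast of 21.0 kcal/mol for the barrier in electronic energy above the separated molecules at ωB97M-V/def2-TZVP//B3LYP-D3(BJ)/def2-SVP in the gas phase came out 1.4 kcal/mol too low, which counts as a hit.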